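Start with the groups that sit on the reacting atoms in `C[SiH:2](C)[CH2:8]/[CH:5]=[CH:1]/c1cccc([N+](=O)[O-])c1>>C[SiH:2](C)[C@H:1](c1cccc([N+](=O)[O-])c1)[CH:5]=[CH2:8]`. The step drawn here, read from left to right, is a 1,3-silyl shift of an allylsilane.

What do you see at silicon? Si2 carries two methyl groups, one hydrogen and the methylene carbon C8. What stands next to it? C8 is joined to Si2 on one side and to C5 on the other, and C5 bears one hydrogen and a double bond to C1. And C1? It bears one hydrogen and a phenyl ring, and that ring carries a nitro group in the meta position. The double bond between C5 and C1 is drawn trans: C8 and the ring stand on opposite sides of it. So the chain C8, C5, C1 is three carbons long, with Si2 at one end and the ring at the other.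

Which bonds change? Read the two sides against each other. The Si2-C8 bond breaks. A new bond, Si2-C1, forms. C5-C1 drops to a single bond, and C8-C5 rises to a double bond. What stays as it is? Silicon keeps its two methyl groups and its hydrogen, and the ring keeps its nitro group.

What is new in the product? C1 now bears Si2, its hydrogen, the ring and C5, four different groups, and the product is drawn with one configuration at that centre. C5 and C8 now form a vinyl group, with C8 as its methylene end.

Counted from the reactant at its lowest located minimum: electronic energies, gas phase, geometries from B3LYP-D3(BJ)/def2-SVP throughout. 46.9 kcal/mol at B3LYP-D3(BJ)/def2-SVP, 46.8 kcal/mol at ωB97M-V/def2-TZVP: this step's barrier moves by -0.1 kcal/mol between the two. For that change the class's median is -1.7 kcal/mol over 34 steps computed alike; eight of ten lie between -2.7 kcal/mol and -0.1 kcal/mol; this step lies at the upper edge of that span. A next step of this class computed alike: its barrier at B3LYP-D3(BJ)/def2-SVP plus the class's median, give or take 1.6 kcal/mol, is what to expect at ωB97M-V/def2-TZVP: it held in eight of ten or more of these steps. Tried on this step: 45.2 kcal/mol expected, 46.8 kcal/mol found at ωB97M-V/def2-TZVP: off by 1.6 kcal/mol, inside the allowance.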